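The dipole `C=C/[CH:9]=[N+:7](\C)[CH2-:6]` and the alkene `C[C:2](CC#N)=[CH2:4]` can be read directly for what sits on each reacting atom. C9 bears a vinyl group and one hydrogen, while C6 is a methylene end with two hydrogens. The middle atom N7 bears a methyl group. In the drawing N7 carries the formal positive charge and C6 the formal negative one. On the alkene, C2 bears a methyl group and a cyanomethyl group, and C4 bears two hydrogens. The cyano group stands one methylene away from C2.

Two new carbon-carbon bonds must form, and the four reacting carbons can be paired in two ways. In `C=C/[CH:9]=[N+:7](\C)[CH2-:6].C[C:2](CC#N)=[CH2:4]>>C=C[C@H:9]1[N:7](C)[CH2:6][CH2:4][C@:2]1(C)CC#N`, C9-C2 and C6-C4 form, joining the two substituted carbons; these are the bonded paths. In `C=C/[CH:9]=[N+:7](\C)[CH2-:6].C[C:2](CC#N)=[CH2:4]>>C=C[C@H:9]1[N:7](C)[CH2:6][C@:2](C)(CC#N)[CH2:4]1`, C9-C4 and C6-C2 form, keeping the substituted carbons apart; these are the apart paths. In both pairings C9-N7 and C2-C4 each drop to a single bond, and a ring of five atoms closes through N7. Each pairing goes by two names, endo and exo, which gives four paths from the same two molecules.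

From the structures alone, the forecaster reasoned that regiochemistry would be the largest effect. The forecaster argued that the bonded paths would create a quaternary centre next to a tertiary one in a single transition state. It expected that the vinyl, methyl and cyanomethyl groups would press around the same new bond. The forecaster expected that this would put both bonded barriers above both apart barriers. Within each pairing, the forecaster judged that exo would lie slightly ahead of endo. That reasoning would give the rising sequence exo apart, endo apart, exo bonded, endo bonded.

Throughout, energies are given in electronic energy at ωB97M-V/def2-TZVP//B3LYP-D3(BJ)/def2-SVP in the gas phase and a barrier is counted from the separated molecules, unless something else is named. On the sequence of the four paths, the blind forecast that the barriers would rise in the order the exo substituted carbons apart path, the endo substituted carbons apart path, the exo substituted carbons bonded path and the endo substituted carbons bonded path does not hold: in rising order of the barrier in electronic energy above the separated molecules at ωB97M-V/def2-TZVP//B3LYP-D3(BJ)/def2-SVP in the gas phase: the exo substituted carbons bonded path, -2.9 kcal/mol, and the endo substituted carbons bonded path, -2.2 kcal/mol, about the same; the exo substituted carbons apart path, -0.8 kcal/mol, and the endo substituted carbons apart path, -0.3 kcal/mol, about the same.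

The transition states come next. For what comes below, bond orders are Wiberg bond orders in the IAO basis and charges are IAO charges, at B3LYP-D3(BJ)/def2-SVP. At each transition state the reacting atoms form a ring of five atoms, and the two forming bonds give the measure of each path. The bonded pairing has C9-C2 and C6-C4 as its forming bonds. C9-C2 at the transition state of the exo substituted carbons bonded path, 2.64 Å, is longer than C6-C4, 2.25 Å, and C6-C4 at the transition state of the endo substituted carbons bonded path, 2.29 Å, is shorter than C9-C2, 2.60 Å. The apart pairing has C9-C4 and C6-C2 instead. C9-C4 at the transition state of the endo substituted carbons apart path, 2.44 Å, is longer than C6-C2, 2.39 Å, and C6-C2 and C9-C4 are about equally far along at the transition state of the endo substituted carbons apart path. C9-C4 at the transition state of the exo substituted carbons apart path, 2.40 Å, and C6-C2, 2.38 Å, are about the same, and C6-C2 and C9-C4 are about equally far along at the transition state of the exo substituted carbons apart path. As for position along the path, the transition state is early in all four paths.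

Now the barriers, pair by pair. Within the bonded pairing, the barrier in electronic energy above the separated molecules at ωB97M-V/def2-TZVP//B3LYP-D3(BJ)/def2-SVP in the gas phase of the endo substituted carbons bonded path and that of the exo substituted carbons bonded path lie 0.7 kcal/mol apart, which counts as about the same. The exo substituted carbons bonded path and the endo substituted carbons bonded path lie too close to name a winner. Across the pairings, the barrier in electronic energy above the separated molecules at ωB97M-V/def2-TZVP//B3LYP-D3(BJ)/def2-SVP in the gas phase of the exo substituted carbons apart path lies 2.1 kcal/mol above that of the exo substituted carbons bonded path. The barrier in electronic energy above the separated molecules at ωB97M-V/def2-TZVP//B3LYP-D3(BJ)/def2-SVP in the gas phase of the endo substituted carbons apart path lies 2.6 kcal/mol above that of the exo substituted carbons bonded path. The four barriers span a range of 2.6 kcal/mol between the lowest and the highest value of the barrier in electronic energy above the separated molecules at ωB97M-V/def2-TZVP//B3LYP-D3(BJ)/def2-SVP in the gas phase in the series.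

The four paths end in their products, each a ring of five atoms bearing a vinyl group and a quaternary carbon. In rising order of the reaction energy in electronic energy between the separate, relaxed molecules of the two sides at ωB97M-V/def2-TZVP//B3LYP-D3(BJ)/def2-SVP in the gas phase: the exo substituted carbons apart path, -71.0 kcal/mol, and the endo substituted carbons apart path, -70.4 kcal/mol, and the endo substituted carbons bonded path, -70.4 kcal/mol, and the exo substituted carbons bonded path, -70.4 kcal/mol, about the same.

Now the charges on the two ends of the dipole, C9 and C6, at the four saddle points. In rising order of the charge on C9 at the transition state: the endo substituted carbons bonded path, -0.13 e, and the exo substituted carbons bonded path, -0.13 e, about the same; the endo substituted carbons apart path, -0.10 e, and the exo substituted carbons apart path, -0.09 e, about the same. In rising order of the charge on C6 at the transition state: the endo substituted carbons apart path, -0.28 e, and the exo substituted carbons apart path, -0.28 e, about the same; the endo substituted carbons bonded path, -0.24 e, and the exo substituted carbons bonded path, -0.24 e, about the same. Does the charge on C9 at the transition state go along with the barrier here?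

Among the four paths, in every pair that differs in both, the lower barrier in electronic energy above the separated molecules at ωB97M-V/def2-TZVP//B3LYP-D3(BJ)/def2-SVP in the gas phase goes with the more negative charge on C9 at the transition state.

And the charge on C6 at the transition state, does it go along with the barrier here?

Among the four paths, in every pair that differs in both, the lower barrier in electronic energy above the separated molecules at ωB97M-V/def2-TZVP//B3LYP-D3(BJ)/def2-SVP in the gas phase goes with the less negative charge on C6 at the transition state.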